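The bonds to be made and broken are read from the drawn reaction, `C1[CH:3]=[CH:5][CH:7]=[CH:9]1.C1CC1[C:8](C1CC1)=[S:6]>>C1CC1[C:8]1(C2CC2)[C@H:3]2C[C@H:9]([CH:7]=[CH:5]2)[S:6]1`. The step drawn here, read from left to right, is a hetero-Diels-Alder reaction of a diene with a thiocarbonyl compound. The diene is cyclopentadiene, `[CH:5]1=[CH:3]C[CH:9]=[CH:7]1`, a five-membered carbon ring with double bonds at C3-C5 and C7-C9; one unlabelled methylene carbon closes the ring between C3 and C9. Its partner, `[S:6]=[C:8](C1CC1)C1CC1`, is dicyclopropyl thioketone, in which C8 carries two cyclopropyl groups and a double bond to S6. Two bonds form, C3-C8 and C9-S6, and each joins a terminal carbon of the diene to one end of the carbon-sulfur double bond. C8-S6 drops to a single bond. C3-C5 drops to a single bond, and C7-C9 drops to a single bond. C5-C7, single as drawn in the diene, rises to a double bond. No bond breaks outright in the drawing. New in the product, `[CH:5]1=[CH:7][C@H:9]2C[C@@H:3]1[C:8](C1CC1)(C1CC1)[S:6]2`, is a six-membered ring of C3, C8, S6, C9, C7 and C5, with the methylene carbon bridging C3 and C9. C3 now bears C8, and C9 bears S6; each also keeps one hydrogen. C8 bears both cyclopropyl groups, and S6 has two single bonds, to C8 and C9.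

One level throughout, B3LYP-D3(BJ)/def2-SVP, geometries and harmonic frequencies included; 298.15 K, ideal gases at 1 atm each; in this class two molecules meet at the saddle point; each barrier is taken from the separated molecules. To reach a free energy of activation the electronic barrier is corrected for zero-point energy, for thermal enthalpy and, through minus the temperature times its change, for entropy. This step's barrier: 7.6 kcal/mol in electronic energy, 22.5 kcal/mol in free energy; the correction is +14.9 kcal/mol. By itself the entropy term is +13.9 kcal/mol: two molecules that moved freely are one unit at the saddle point, and that motion is now vibration. In the 148 steps counted for this class the median correction is +14.7 kcal/mol, four in five from +13.8 kcal/mol to +15.8 kcal/mol; this step's correction lies inside that range. With only the electronic barrier of a further step in hand: add 14.7 kcal/mol, keep 1.1 kcal/mol as margin; at least four of five counted steps lay inside. Here: 22.3 kcal/mol by the sum, 22.5 kcal/mol by the calculation: 0.2 kcal/mol apart, inside the margin.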